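What is the barrier of this step, when one saddle point can be quoted as so many different numbers?

Start with the drawing: `Cc1cccc([C:9]#[N+:5][S-:8])c1.OC[C:7]#[CH:6]>>Cc1cccc(-[c:9]2[n:5][s:8][cH:6][c:7]2CO)c1`. C9 carries a benzene ring with a methyl group and is bonded to N5, and N5 is bonded to the terminal S8. On the alkyne, C7 carries the hydroxymethyl group and C6 carries one hydrogen. The bonds that must form are C9-C7 and S8-C6. The product holds a five-membered ring with nitrogen and sulfur next to each other.

The step drawn here, read from left to right, is a 1,3-dipolar cycloaddition of a nitrile sulfide to an alkyne.

What would one expect from these structures alone? The forecaster thought the dipole a high-energy one that would react readily. It reasoned that the pairing of C7 with C9 would be the less favoured orientation. It argued that the frontier orbitals would prefer C6 at C9. It expected a barrier above that of the other orientation, but it expected the addition to stay easy with so reactive a dipole. For the overall energy, the forecaster expected the reaction to run downhill. It reasoned that two pi bonds would be traded for two sigma bonds and that the weak dipole would be consumed. It expected an aromatic ring to form as well. It thought that the weaker bonds of sulfur would temper the release, but it assumed that the unstable starting dipole would compensate.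

Now to the calculation. The level is ωB97M-V/def2-TZVP//B3LYP-D3(BJ)/def2-SVP in the gas phase and the energies are given in electronic energy, unless something else is named; a barrier is counted from the separated molecules. The calculation finds a 10.7 kcal/mol barrier in electronic energy above the separated molecules at ωB97M-V/def2-TZVP//B3LYP-D3(BJ)/def2-SVP in the gas phase. The blind forecast of 12.0 kcal/mol for the barrier in electronic energy above the separated molecules at ωB97M-V/def2-TZVP//B3LYP-D3(BJ)/def2-SVP in the gas phase lies 1.3 kcal/mol over the calculated value and counts as a hit.

From this bare electronic figure, we can walk through the other kinds of energy. Next comes an 11.2 kcal/mol barrier in electronic energy with zero-point energy above the separated molecules at ωB97M-V/def2-TZVP//B3LYP-D3(BJ)/def2-SVP in the gas phase. Enthalpy gives an 11.0 kcal/mol barrier in enthalpy above the separated molecules at ωB97M-V/def2-TZVP//B3LYP-D3(BJ)/def2-SVP in the gas phase.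

The free energy of activation is the Gibbs energy difference between the saddle point and the starting state, the quantity that transition-state theory puts into a rate.

The harmonic treatment gives a 22.9 kcal/mol barrier in free energy (harmonic, 1 atm) above the separated molecules at ωB97M-V/def2-TZVP//B3LYP-D3(BJ)/def2-SVP in the gas phase. Grimme's handling of the low modes gives a 24.0 kcal/mol barrier in free energy (low modes after Grimme, 1 atm) above the separated molecules at ωB97M-V/def2-TZVP//B3LYP-D3(BJ)/def2-SVP in the gas phase. The other standard state gives a 21.0 kcal/mol barrier in free energy (harmonic, 1 M) above the separated molecules at ωB97M-V/def2-TZVP//B3LYP-D3(BJ)/def2-SVP in the gas phase and a 22.1 kcal/mol barrier in free energy (low modes after Grimme, 1 M) above the separated molecules at ωB97M-V/def2-TZVP//B3LYP-D3(BJ)/def2-SVP in the gas phase.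

All of these count from the separated molecules. The complex of the two partners is a second starting point, the minimum at the reactant end of the path. From that minimum, the saddle point stands at an 18.6 kcal/mol barrier in electronic energy above the complex of the two partners at ωB97M-V/def2-TZVP//B3LYP-D3(BJ)/def2-SVP in the gas phase. The same complex also gives a 19.0 kcal/mol barrier in free energy (harmonic, 1 atm) above the complex of the two partners at ωB97M-V/def2-TZVP//B3LYP-D3(BJ)/def2-SVP in the gas phase.

Where does the step lead? The path closes with a reaction energy of -78.0 kcal/mol in electronic energy between the minima at the two ends of the path at ωB97M-V/def2-TZVP//B3LYP-D3(BJ)/def2-SVP in the gas phase. The step also carries a reaction energy of -68.3 kcal/mol in electronic energy between the minima at the two ends of the path at B3LYP-D3(BJ)/def2-SVP in the gas phase. The two sides show a reaction energy of -86.7 kcal/mol in electronic energy between the separate, relaxed molecules of the two sides at ωB97M-V/def2-TZVP//B3LYP-D3(BJ)/def2-SVP in the gas phase. The blind forecast of -66.0 kcal/mol for the reaction energy in electronic energy between the separate, relaxed molecules of the two sides at ωB97M-V/def2-TZVP//B3LYP-D3(BJ)/def2-SVP in the gas phase lies 20.7 kcal/mol over the calculated value.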